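`N#CC[N+:8]([B-:2](F)(F)[CH2:6][CH:5]=[CH2:7])=[CH2:3]>>N#CC[N:8]([B:2](F)F)[CH2:3][CH2:7][CH:5]=[CH2:6]`

`CC(C)[N+:8]([B-:2](F)(F)[CH2:6][CH:5]=[CH2:7])=[CH2:3]>>CC(C)[N:8]([B:2](F)F)[CH2:3][CH2:7][CH:5]=[CH2:6]`

Taken from left to right as drawn, each of the two reactions is a transfer of the allyl group from boron to the imine carbon within the adduct of an allylborane with an imine, over a ring of six, giving an aminoborane.

Same in both members: on the left-hand side, N8 is formally positive and bound to B2, which is formally negative and carries two fluorines. B2 also holds the allyl chain through C6, with a double bond between C5 and C7 at the chain's far end, and N8 is double-bonded to the methylene carbon C3. The right-hand side of each reaction is an aminoborane: B2 is uncharged, with its two fluorines and N8 as its neighbours, and N8 is uncharged too, carrying a four-carbon chain that runs C3, C7, C5, C6 and ends in a terminal double bond.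

In both members, C7-C3 is a new bond and C6-B2 is lost. C5-C6 rises to a double bond, C7-C5 drops to a single bond, and N8-C3 drops to a single bond.

The one group that is changed is the third substituent on N8: cyanomethyl in the cyanomethyl member, isopropyl in the isopropyl member. It stands on N8 on both sides, directly on an atom whose bonds change. In the cyanomethyl member a methylene carbon is bound to N8, and the cyano group hangs on that carbon, one atom away from N8. In the isopropyl member N8 is bound to the central carbon, which carries two methyl groups.

Gas phase and electronic energy are common to the four reaction energies; which member has the lower, that is the more negative, reaction energy is said only for differences above 1.0 kcal/mol; structures are not part of the comparison: reactants and products are those optimised at B3LYP-D3(BJ)/def2-SVP for both levels; either member's reaction energy is a difference between the reactant and the product, each at its lowest located minimum: right-hand side less left-hand side.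

For the reaction energy at M06-2X/def2-TZVP the calculation returns -28.0 kcal/mol for the cyanomethyl member and -23.1 kcal/mol for the isopropyl member; the two differ by 4.9 kcal/mol, with the cyanomethyl member the lower.

The cyanomethyl member has a reaction energy of -27.7 kcal/mol at ωB97M-V/def2-TZVP, the isopropyl member one of -23.1 kcal/mol; the difference comes to 4.6 kcal/mol, and the lower value belongs to the cyanomethyl member.

The difference, the isopropyl member's reaction energy less the cyanomethyl member's, is what a formal exchange would cost or give: the isopropyl member's reaction forwards together with the cyanomethyl member's backwards.

As the level changes, the cyanomethyl member's reaction energy shifts by +0.3 kcal/mol, the isopropyl member's by 0.0 kcal/mol: the difference goes from +4.9 kcal/mol to +4.6 kcal/mol, a change of 0.3 kcal/mol.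

From 134 reactions of this class 182 pairs were formed and counted: the median sizes are 0.3 kcal/mol for the shift of a reaction energy and 0.2 kcal/mol for the change of a difference; in eight pairs out of ten the change stays at 0.3 kcal/mol or less; ranking is possible at M06-2X/def2-TZVP for 128 pairs: at ωB97M-V/def2-TZVP the ranking comes out the same in 113, opposite in none, too close to call in 15; this pair was itself counted for the class.

On a further pair from this class, the difference at M06-2X/def2-TZVP is kept as the estimate at ωB97M-V/def2-TZVP, with 0.3 kcal/mol either way covering eight cases out of ten; the ranking is kept in 113 of 128 ranked pairs; a difference changes by 0.2 kcal/mol in the median, a reaction energy on its own shifts by 0.3 kcal/mol: more, though not twice as much; the 0.3 kcal/mol reflects how the differences scatter, not how accurate either level is.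

This pair's own difference changes by 0.3 kcal/mol between the two settings, within the rule's 0.3 kcal/mol; the ranking is the same both times: the cyanomethyl member lies lower at M06-2X/def2-TZVP and at ωB97M-V/def2-TZVP.

How often such an estimate holds was counted on some computed cases of the class; for further cases it may hold less often.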